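In the labelled reaction `COc1ccc(-[c:8]2[n:1][s:3][c:9](=O)[o:2]2)cc1>>COc1ccc([C:8]#[N+:1][S-:3])cc1.O=[C:9]=[O:2]`, a para-methoxyphenyl group sits on C8 and a carbonyl oxygen sits on C9. The step drawn here, read from left to right, is a loss of carbon dioxide from a 1,3,4-oxathiazol-2-one to a nitrile sulfide. The reactant `COc1ccc(-[c:8]2[n:1][s:3][c:9](=O)[o:2]2)cc1` is built on a five-membered ring that runs through C8, N1, S3, C9 and O2 and closes from O2 back to C8. C8 has the aryl carbon, N1 and O2 as neighbours, while C9 has S3, O2 and the carbonyl oxygen. N1 and S3 carry no substituent outside the ring. Two bonds break: C8-O2 and S3-C9. The product side shows no bond between a pair of atoms that were unbonded in the reactant. The organic product `COc1ccc([C:8]#[N+:1][S-:3])cc1` is an open chain: the aryl group stands on C8, a triple bond joins C8 to N1, and S3 is the terminal atom on N1. Its formal charges are positive on N1 and negative on S3. The second product, carbon dioxide `O=[C:9]=[O:2]`, holds C9 between O2 and the former carbonyl oxygen, and C9-O2 rises to a double bond. C8 now has two neighbours, as does C9. By reaction energy is meant the difference between the separate, relaxed molecules of the two sides; one set of geometries, optimised at B3LYP-D3(BJ)/def2-SVP, serves both levels; the energies are electronic, in the gas phase. This step's reaction energy is 9.9 kcal/mol at B3LYP/def2-SVP and 14.8 kcal/mol at B3LYP-D3(BJ)/def2-SVP: a shift of +4.9 kcal/mol. In this class, with 261 steps counted, the median shift is +4.8 kcal/mol, with eight of ten between +4.5 kcal/mol and +5.3 kcal/mol; this step is among those counted and lies inside that span. As to a further step of the class, the estimate of the reaction energy at B3LYP-D3(BJ)/def2-SVP is the value at B3LYP/def2-SVP plus 4.8 kcal/mol, give or take 0.5 kcal/mol, as far as that span reaches from the median; such a margin covers the move from one level to the other and says nothing of the error left at the second. Worked on this step, 9.9 kcal/mol plus 4.8 kcal/mol makes 14.7 kcal/mol, where B3LYP-D3(BJ)/def2-SVP gives 14.8 kcal/mol; the two values lie 0.1 kcal/mol apart, inside the margin.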